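`C[Si:2](C)(C)[C:1](c1cccc(C#N)c1)=[O:7]`

Both structures carry the same two groups on the carbonyl carbon C1: a trimethylsilyl group and an aryl ring. In the 3-cyanophenyl member, `C[Si](C)(C)C(=O)c1cccc(C#N)c1`, the ring bears a cyano group at the meta position. In the 4-fluorophenyl member, `C[Si](C)(C)C(=O)c1ccc(F)cc1`, it bears a fluorine at the para position. Everything else is identical.

What happens to these molecules? The reaction runs as `C[Si:2](C)(C)[C:1](c1cccc(C#N)c1)=[O:7]>>C[Si:2](C)(C)[O:7][C:1]c1cccc(C#N)c1`, and the other member does the same. Si2-O7 forms, Si2-C1 breaks, and C1-O7 drops to a single bond.

Where does the change sit? The ring stands on C1, an atom that loses a bond. The cyano group and the fluorine sit further off on that ring, and neither touches C1, Si2 or O7 directly.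

What should such a remote group do to the barrier? The forecaster pictured silicon bridging C1 and O7, with O7 donating density toward silicon and C1 taking on electron-poor carbene character. It reasoned that a ring group pulling density away would hurt on both counts. The forecaster expected the meta cyano group to act this way through its inductive pull. The forecaster judged that para fluorine would give density back to the position conjugated with C1 and leave a net effect close to neutral. The forecaster expected the 4-fluorophenyl member to have the lower barrier. It also expected the remoteness of the ring groups to limit the gap between the two.

The level is ωB97M-V/def2-TZVP//B3LYP-D3(BJ)/def2-SVP in the gas phase and the energies are given in electronic energy, unless something else is named; a barrier is counted from the reactant at its lowest located minimum. On the ranking of the two members, the blind forecast that the 4-fluorophenyl member would have the lower barrier holds: the barrier in electronic energy above the reactant at its lowest located minimum at ωB97M-V/def2-TZVP//B3LYP-D3(BJ)/def2-SVP in the gas phase for the 3-cyanophenyl member, 29.5 kcal/mol, is higher than that for the 4-fluorophenyl member, 28.1 kcal/mol. The blind forecast of 1.5 kcal/mol for the gap by which the 4-fluorophenyl member would lie below the other, both barriers taken in electronic energy above the reactant at its lowest located minimum at ωB97M-V/def2-TZVP//B3LYP-D3(BJ)/def2-SVP in the gas phase, came out 0.1 kcal/mol too large, which counts as a hit.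

What does the one change come to, then, from member to member? The barrier in electronic energy above the reactant at its lowest located minimum at ωB97M-V/def2-TZVP//B3LYP-D3(BJ)/def2-SVP in the gas phase of the 4-fluorophenyl member lies 1.4 kcal/mol below that of the 3-cyanophenyl member.

Does the change reach the transition states? The ring stands on C1. The bond to look at next is Si2-C1, then Si2-O7, the bond that silicon makes in its place. The bond orders are of Wiberg's kind, in the IAO basis, at B3LYP-D3(BJ)/def2-SVP. The two members are about the same in the Si2-O7 distance, the Si2-C1 distance, the mean share of their change in bond order that the two forming and breaking bonds have made and the synchronicity, all at the transition state.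

Which bond has come further within a member? For the 4-fluorophenyl member, Si2-O7 is further along than Si2-C1 at the transition state of the 4-fluorophenyl member.

Where do the saddle points stand on the path? The transition state is central in both members.

Where does the step end? Each product carries silicon on O7, and C1 is left bound only to O7 and the ring. The reaction energy in electronic energy between the separate, relaxed molecules of the two sides at ωB97M-V/def2-TZVP//B3LYP-D3(BJ)/def2-SVP in the gas phase for the 3-cyanophenyl member, 21.7 kcal/mol, and that for the 4-fluorophenyl member, 21.3 kcal/mol, are about the same.

One question remains: how far does the gap between the members hang on the method behind the energies? The barrier in electronic energy above the reactant at its lowest located minimum at B3LYP-D3(BJ)/def2-SVP in the gas phase for the 4-fluorophenyl member, 34.9 kcal/mol, is lower than that for the 3-cyanophenyl member, 36.2 kcal/mol.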